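`C/[N:9]=[N+:1](\C)[N-:4]C(=O)C(F)(F)F.C/[CH:8]=[CH:3]\C`

The bonds to be made are N9-C8 and N4-C3, and the bonds to be reduced in order are N9-N1 and C8-C3, all in the reaction `C/[N:9]=[N+:1](\C)[N-:4]C(=O)C(F)(F)F.C/[CH:8]=[CH:3]\C>>C[N:9]1[N:1](C)[N:4](C(=O)C(F)(F)F)[C@@H:3](C)[C@H:8]1C`. On the left stand two partners. One partner, `C/[N:9]=[N+:1](\C)[N-:4]C(=O)C(F)(F)F`, is a chain of three nitrogen atoms: N9 carries a methyl group and is double-bonded to N1, N1 carries a second methyl group and a formal positive charge, and N4, bonded to N1, carries a formal negative charge and a trifluoroacetyl group. The other partner, `C/[CH:8]=[CH:3]\C`, is a cis alkene, with its double bond between C3 and C8 and one methyl group on each of these carbons.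

Read along the nitrogen chain, N9 and N4 are the two termini and N1 is the middle atom. N9 pairs with C8, and N4 pairs with C3. In the same step N9-C8 forms and N4-C3 forms. N9-N1 drops to a single bond, and C8-C3 drops to a single bond. Each of C8 and C3 keeps its methyl group and its hydrogen and takes on one bond to nitrogen. The product `C[C@@H:8]1[C@H:3](C)[N:4](C(=O)C(F)(F)F)[N:1](C)[N:9]1C` carries no formal charge, and it holds a saturated five-membered ring of three nitrogen atoms and two carbon atoms. The trifluoroacetyl group stays on N4 throughout, and no bond inside that group changes. The transition state of this step is exo.

No structure was relaxed in a solvent: each number there rests on single points at the gas-phase geometries and is set against the gas phase; energies are electronic, at B3LYP-D3(BJ)/def2-SVP, the barrier counted from the complex of the two partners; 0.5 kcal/mol or less counts as about the same. The calculation finds for this exo transition state a barrier of 13.5 kcal/mol in the gas phase. In the conductor-like model acetonitrile raises the barrier by 2.5 kcal/mol and toluene raises it by 1.4 kcal/mol. In SMD acetonitrile raises the barrier by 2.5 kcal/mol and toluene raises it by 0.8 kcal/mol. The two continuum models part most for toluene: SMD gives a barrier 0.6 kcal/mol lower than the conductor-like model. The charges are IAO charges. The labelled atoms are N9, N1 and N4 of the nitrogen chain and C8 and C3 of the alkene as drawn, and at them N9-C8 and N4-C3 form while N9-N1 and C8-C3 each drop to a single bond. The labelled atoms bear 0.34 e less charge, whatever its sign, at the transition state than at the reactant end of the path. Of every 100 steps computed alike whose labelled atoms bear over 0.10 e less charge, signs aside, at the transition state, acetonitrile in the conductor-like model lowers the barrier in 31, leaves it about the same in 35 and raises it in 34: this step is one of the 34 with the higher barrier; in SMD acetonitrile raises this step's barrier.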